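Notes to self on this step. Start at the reactant end of the path, with every bond still as drawn on the left. The reaction, labels on the reacting atoms: `CC(=O)C[C@:9]1([Cl:1])[N:5]=[N:4]1>>CC(=O)C[C:9][Cl:1].[N:5]#[N:4]`. As drawn, from left to right, this step is a loss of dinitrogen from a diazirine to a carbene.

Read the left side atom by atom. The reactant holds a three-membered ring. Its atoms are C9, N5 and N4. N5 and N4 are joined by a double bond as drawn, and each of them is also bonded to C9. Outside the ring, C9 carries Cl1 and a methylene carbon, and that methylene leads on to a ketone carbonyl with a methyl group on its other side. Now the right side. C9 keeps Cl1 and the methylene carbon and has lost both ring nitrogens. N5 and N4 leave as a separate molecule, drawn with a triple bond between them. Two bonds break as drawn, C9-N5 and C9-N4, and no bond forms. The ketone end of the chain is drawn the same on both sides of the arrow. What has to be followed along the path is C9 and its two ring nitrogens.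

Now the energies and the bond orders. What follows is electronic energy at B3LYP-D3(BJ)/def2-SVP in the gas phase wherever nothing else is named, with each barrier counted from the minimum at the reactant end of the path. By bond order is meant the Wiberg bond order in the IAO basis.

The two bonds to watch are C9-N5 and C9-N4, both in the ring. In the calculation, 4% into the stretch of the path in which the bonds change, the electronic energy at B3LYP-D3(BJ)/def2-SVP in the gas phase stands at 18.2 kcal/mol above the minimum at the reactant end of the path; C9-N5 is 1.52 Å long (bond order 0.93), C9-N4 is 1.67 Å long (0.85).

Where does the transition state lie? On the computed path, the transition state comes at 33% of the stretch of the path in which the bonds change. What do C9-N5 and C9-N4 look like there? In the calculation, 33% into the stretch of the path in which the bonds change, the electronic energy at B3LYP-D3(BJ)/def2-SVP in the gas phase stands at 35.6 kcal/mol above the minimum at the reactant end of the path; C9-N5 is 1.77 Å long (bond order 0.62), C9-N4 is 2.07 Å long (0.50). How far have the two breaking bonds come by the transition state? The two breaking bonds have made 42% of their change in bond order at the transition state, on average: by that measure (under 40% early, over 60% late) it is central; where it lies on the way, in per cent of the stretch, is another measure. How high is the barrier? The climb comes out as a 35.6 kcal/mol barrier in electronic energy above the minimum at the reactant end of the path at B3LYP-D3(BJ)/def2-SVP in the gas phase. Beside it stands a 35.6 kcal/mol barrier in electronic energy above the minimum at the reactant end of the path at ωB97M-V/def2-TZVP//B3LYP-D3(BJ)/def2-SVP in the gas phase. The path runs in one stage.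

Now to C9 on the other side of the transition state, with N5 and N4 as the atoms to look at. Then, in the computed profile, 97% into the stretch of the path in which the bonds change, the electronic energy at B3LYP-D3(BJ)/def2-SVP in the gas phase stands at 18.6 kcal/mol above the minimum at the reactant end of the path; C9-N5 is 2.50 Å long (bond order 0.07), C9-N4 is 2.73 Å long (0.05).

Note that the point at 97% of that stretch is not the path's end: its energy stands 7.2 kcal/mol above the minimum at the product end of the path. The step as a whole has a reaction energy in electronic energy between the minima at the two ends of the path at B3LYP-D3(BJ)/def2-SVP in the gas phase that comes to 11.4 kcal/mol.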